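Exam question: in the step `C/[N+:3]([CH2-:1])=[CH:2]/C#N.N#CC[CH:8]=[CH2:6]>>C[N:3]1[CH2:1][C@@H:8](CC#N)[CH2:6][C@H:2]1C#N`, how far along the path from the reactants to the product does the saddle point lie, and where does that place this step among the others of its class?

Two bonds have to be made, C2-C6 and C1-C8, and C6-C8 and C2-N3 each drop to a single bond. As drawn, from left to right, this step is a 1,3-dipolar cycloaddition of an azomethine ylide to an alkene.

The azomethine ylide is `[CH2-:1]/[N+:3](C)=[CH:2]\C#N`. Its reacting unit runs C1, N3, C2, with N3 in the middle. N3 carries the formal positive charge and bears a methyl group. C1 is a methylene end and carries the formal negative charge. C2 bears one hydrogen and a cyano group. The alkene is `[CH2:6]=[CH:8]CC#N`. C6 is its methylene end, with two hydrogens and no other group. C8 bears one hydrogen and a cyanomethyl group, so the cyano group of this partner stands one carbon away from C8.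

The new bonds pair these atoms as follows. C2-C6 joins the ylide carbon that bears the cyano group to the methylene end of the alkene. C1-C8 joins the methylene end of the ylide to the alkene carbon that bears the cyanomethyl group. C1-N3 is drawn as a single bond on both sides of the arrow. No bond is lost outright in this step: all atoms joined in the reactants stay joined in the product.

The product is `C[N:3]1[CH2:1][C@@H:8](CC#N)[CH2:6][C@H:2]1C#N`. It holds a five-membered ring with one nitrogen in it. Going round that ring, N3 is joined to C1, C1 to C8, C8 to C6, C6 to C2, and C2 to N3. N3 keeps its methyl group, C2 its cyano group and C8 its cyanomethyl group. C1 and C6 are now ring methylene groups, and C2 and C8 are drawn with a defined configuration. The formal charges on N3 and C1 are gone in the product. The saddle point between these two ends has the exo shape.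

Counted from the complex of the two partners, the energies are electronic, at B3LYP-D3(BJ)/def2-SVP in the gas phase; how far a bond has come is measured by the share made of its change in Wiberg bond order from end to end of the path. The step has a barrier of 6.3 kcal/mol and a reaction energy of -45.6 kcal/mol. The saddle point in numbers: C2-C6 2.44 Å (bond order 0.26) and C1-C8 2.33 Å (bond order 0.31). 29%: so far, on the mean, the two forming bonds have come at the saddle point; over 258 steps of the class, computed alike, the median is 27%, and the middle eight tenths run from 20% to 30%: this step lies at the upper edge of that span, within a point of its end. Halved at the median of their reaction energies, -43.0 kcal/mol, these steps show a median of 26% at the saddle points of the more downhill half and of 27% in the other half: within a point of each other: in this class the two halves do not part; this step is of the more downhill half. Its class beside two others computed alike, in the order of their median reaction energies; each gives that median and the median of how far the bonds have come at the saddle points: this step's class, 258 steps: -43.0 kcal/mol, 27%; a Wolff rearrangement, 90 steps: -23.2 kcal/mol, 40%; a loss of dihydrogen from a five-membered ring (a 1,4-elimination across the ring), 128 steps: +10.1 kcal/mol, 47%. Within 7 points of the median of this step's class: there lie eight of ten or more of its steps, and so much a next step of the class has to allow for. On the same geometries the more reliable ωB97M-V/def2-TZVP puts this step's reaction energy about 6 kcal/mol lower than B3LYP-D3(BJ)/def2-SVP does, which would make it about -52 kcal/mol. At ωB97M-V/def2-TZVP the median reaction energy for this step's class would be about -52 kcal/mol in place of -43.0 kcal/mol. At ωB97M-V/def2-TZVP the median reaction energy for the Wolff rearrangement would be about -33 kcal/mol in place of -23.2 kcal/mol.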